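`N#C[C:5]#[N+:1][O-:6].C[CH:9]=[S:2]`

When people quote the barrier of this step, which number do they mean, and how can one saddle point carry several?

Look at the ring of five atoms in which the bonds change at the transition state: C5, N1, O6, C9 and S2. The step as drawn is `N#C[C:5]#[N+:1][O-:6].C[CH:9]=[S:2]>>C[C@@H:9]1[O:6][N:1]=[C:5](C#N)[S:2]1`. As drawn, from left to right, this step is a 1,3-dipolar cycloaddition of a nitrile oxide to a thiocarbonyl group. On the left, C5 carries the cyano group and a triple bond to N1, which bears a formal positive charge, while O6 bears a formal negative charge. In the partner, C9 carries a methyl group and a hydrogen and is double-bonded to S2. Two bonds form, C5-S2 and O6-C9. S2-C9 drops to a single bond. C5-N1 is drawn triple on the left and double in the product.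

That settles the atoms, and the energy is still open. How high is the saddle point over the separated molecules? Where does that height go as each term joins the bare electronic energy? And what does the standard state do to it?

Let us fix the convention: the level is ωB97M-V/def2-TZVP//B3LYP-D3(BJ)/def2-SVP in the gas phase, the energies are given in electronic energy and a barrier is counted from the separated molecules, unless something else is named. On that footing, the step has a 5.8 kcal/mol barrier in electronic energy above the separated molecules at ωB97M-V/def2-TZVP//B3LYP-D3(BJ)/def2-SVP in the gas phase.

Now take the kinds of energy one at a time. Zero-point energy comes in, and the step shows a 5.9 kcal/mol barrier in electronic energy with zero-point energy above the separated molecules at ωB97M-V/def2-TZVP//B3LYP-D3(BJ)/def2-SVP in the gas phase. Seen as a shift, the barrier, counted from the separated molecules, moves by 0.1 kcal/mol when electronic energy with zero-point energy takes the place of electronic energy at B3LYP-D3(BJ)/def2-SVP in the gas phase: the two values count as about the same. Thermal terms come next, giving a 5.5 kcal/mol barrier in enthalpy above the separated molecules at ωB97M-V/def2-TZVP//B3LYP-D3(BJ)/def2-SVP in the gas phase.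

The free energy of activation is the free-energy difference between the transition state and the separated reactants in their standard state, the quantity that enters the rate constant of transition-state theory.

With every vibration kept harmonic, the calculation arrives at a 16.2 kcal/mol barrier in free energy (harmonic, 1 atm) above the separated molecules at ωB97M-V/def2-TZVP//B3LYP-D3(BJ)/def2-SVP in the gas phase. Seen from the electronic energy, the barrier, counted from the separated molecules, rises by 10.4 kcal/mol when free energy (harmonic, 1 atm) takes the place of electronic energy at B3LYP-D3(BJ)/def2-SVP in the gas phase. Grimme's handling of the low modes brings a 16.7 kcal/mol barrier in free energy (low modes after Grimme, 1 atm) above the separated molecules at ωB97M-V/def2-TZVP//B3LYP-D3(BJ)/def2-SVP in the gas phase. The shift that goes with it is plain too: the barrier, counted from the separated molecules, rises by 10.9 kcal/mol when free energy (low modes after Grimme, 1 atm) takes the place of electronic energy at B3LYP-D3(BJ)/def2-SVP in the gas phase.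

Two further numbers belong to the change of standard state. With harmonic vibrations, the saddle point carries a 14.3 kcal/mol barrier in free energy (harmonic, 1 M) above the separated molecules at ωB97M-V/def2-TZVP//B3LYP-D3(BJ)/def2-SVP in the gas phase. With Grimme's low modes, it carries a 14.8 kcal/mol barrier in free energy (low modes after Grimme, 1 M) above the separated molecules at ωB97M-V/def2-TZVP//B3LYP-D3(BJ)/def2-SVP in the gas phase.

So a quoted barrier needs its kind of energy and its standard state beside it. Now for where the step leads.

The path has a -45.8 kcal/mol reaction energy in electronic energy between the minima at the two ends of the path at ωB97M-V/def2-TZVP//B3LYP-D3(BJ)/def2-SVP in the gas phase.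

The geometry method gives a -33.7 kcal/mol reaction energy in electronic energy between the minima at the two ends of the path at B3LYP-D3(BJ)/def2-SVP in the gas phase.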